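`COC(=O)[C:9]#[N+:6][N-:3]C.c1cncc(C[C:8]#[CH:7])c1`

The ring in which the bonds change has five atoms, C9, N6, N3, C8 and C7, and a sceptic wants each of them shown in the drawing: `COC(=O)[C:9]#[N+:6][N-:3]C.c1cncc(C[C:8]#[CH:7])c1>>COC(=O)[c:9]1[n:6][n:3](C)[c:8](Cc2cccnc2)[cH:7]1`. The step drawn here, read from left to right, is a 1,3-dipolar cycloaddition of a nitrile imine to an alkyne.

Take the left side atom by atom. In `C[N-:3][N+:6]#[C:9]C(=O)OC`, C9 carries the ester group and is drawn triple-bonded to N6, which bears a formal positive charge. N3 is joined to N6, bears a formal negative charge and carries a methyl group. In `[CH:7]#[C:8]Cc1cccnc1`, C7 is the terminal carbon with its hydrogen, and C8, drawn triple-bonded to C7, carries a methylene group that links it to the pyridine ring.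

Now check the right side, `COC(=O)[c:9]1[cH:7][c:8](Cc2cccnc2)[n:3](C)[n:6]1`. There C9 is joined to C7 and N3 to C8, so a ring closes. Two bonds form, C9-C7 and N3-C8. The ester group stays on C9, the methyl group on N3, the methylene group on C8 and the hydrogen on C7, while N6 carries no substituent. C9-N6 and C7-C8, drawn triple on the left, now stand in that ring, and so does N6-N3.

Two conventions go with every number from here on. Unless something else is named, an energy here is an electronic energy at B3LYP-D3(BJ)/def2-SVP in the gas phase, and a barrier is counted from the complex of the two partners. Charges are IAO charges and bond orders are Wiberg bond orders in the IAO basis.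

How far apart do C9 and C7 stand, and N3 and C8, and at what energy? In the calculation, 1% of the way along the stretch of the path in which the bonds change the electronic energy at B3LYP-D3(BJ)/def2-SVP in the gas phase lies 10.2 kcal/mol above the complex of the two partners; C9-C7 measures 2.54 Å (bond order 0.08), N3-C8 measures 2.70 Å (0.05).

With C9-C7 and N3-C8 in view, where does the transition state lie? The transition state lies at 17% of the stretch of the path in which the bonds change.

How high is the barrier to forming C9-C7 and N3-C8? The calculation gives a 12.2 kcal/mol barrier in electronic energy above the complex of the two partners at B3LYP-D3(BJ)/def2-SVP in the gas phase. Checked at a second level, the same climb comes out as a 15.0 kcal/mol barrier in electronic energy above the complex of the two partners at ωB97M-V/def2-TZVP//B3LYP-D3(BJ)/def2-SVP in the gas phase.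

For C9-C7 and N3-C8, is that transition state early or late? Early or late is judged here by the bond orders: on average the two forming bonds have come 14% of their way at the transition state (early under 40%, late over 60%), which makes it early; the place on the way, in per cent of the stretch, is a second measure.

Do C9-C7 and N3-C8 change together, or one after the other? Along the path N3-C8 lags behind C9-C7.

At what place does each of C9-C7 and N3-C8 reach the middle of its change? C9-C7 reaches half of its change at 40% of the stretch of the path in which the bonds change, and N3-C8 reaches half of its change at 60% of that stretch. Along the path the bonds change in one stage.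

What do C9-C7 and N3-C8 look like towards the close of the stretch? 98% of the way along the stretch of the path in which the bonds change the electronic energy at B3LYP-D3(BJ)/def2-SVP in the gas phase lies 85.9 kcal/mol below the complex of the two partners; C9-C7 measures 1.44 Å (bond order 1.25), N3-C8 measures 1.51 Å (1.13).

From the point at 98% of that stretch the energy has 18.2 kcal/mol yet to fall to the minimum at the product end of the path. The step as a whole carries a reaction energy in electronic energy between the minima at the two ends of the path at B3LYP-D3(BJ)/def2-SVP in the gas phase that comes to -104.1 kcal/mol.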